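`C=CC[N+:1](=[CH2:4])[O-:6].C1CC1[CH:8]=[CH2:5]>>C=CC[N:1]1[CH2:4][C@H:8](C2CC2)[CH2:5][O:6]1`

`C=CC[N+:1](=[CH2:4])[O-:6].C[Se][CH:8]=[CH2:5]>>C=CC[N:1]1[CH2:4][C@H:8]([Se]C)[CH2:5][O:6]1`

Read from left to right, both reactions drawn here are of one class: each is a 1,3-dipolar cycloaddition of a nitrone to an alkene.

The nitrone is the same in the cyclopropyl member and the methylseleno member. Its N1 bears a formal positive charge, an allyl group, a double bond to the methylene carbon C4 and a single bond to O6, which bears a formal negative charge. The alkene partner also keeps one feature in both members: a double bond C8-C5, in which C5 is a terminal methylene carbon and C8 carries one hydrogen and one substituent. In both reactions the new bonds are the same two: C4-C8 forms and O6-C5 forms. C4-N1 drops to a single bond, and C8-C5 drops to a single bond. The drawing shows no bond breaking outright. The allyl group on N1 takes no part in the bonds that change, and its own double bond stands in the products as in the nitrone. One group differs between the members, and it sits on C8, an atom that takes up one of the new bonds. In the cyclopropyl member that group is a three-membered carbon ring, joined to C8 through one ring carbon; in the methylseleno member it is a selenium atom bonded to C8 and to a methyl group. Each product is an uncharged five-membered ring of N1, C4, C8, C5 and O6, with the allyl group on N1 and the varied group on C8, a stereocentre as drawn.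

Two barriers that lie 1.0 kcal/mol or less apart count as too close to call; the geometries come from B3LYP-D3(BJ)/def2-SVP for both levels; the zero of both barriers is the separated molecules; the barriers are told in electronic energy, in the gas phase.

The cyclopropyl member comes to a barrier of 9.1 kcal/mol at B3LYP-D3(BJ)/def2-SVP, the methylseleno member to one of 6.4 kcal/mol; the gap is 2.7 kcal/mol, and the lower barrier is the methylseleno member's.

The cyclopropyl member's barrier stands at 14.3 kcal/mol and the methylseleno member's at 11.1 kcal/mol at ωB97M-V/def2-TZVP: the methylseleno member has the lower one, by 3.2 kcal/mol.

The change from B3LYP-D3(BJ)/def2-SVP to ωB97M-V/def2-TZVP moves the cyclopropyl member's barrier by +5.2 kcal/mol and the methylseleno member's by +4.7 kcal/mol; the gap, the methylseleno member's barrier less the cyclopropyl member's, goes from -2.7 kcal/mol to -3.2 kcal/mol: a move of 0.5 kcal/mol.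

Across 153 counted pairs of 197 reactions in this class, the sizes of the moves have these medians: 5.3 kcal/mol for a barrier, 0.6 kcal/mol for a gap; for eight of ten gaps the move is 1.2 kcal/mol or less; counted over the 94 pairs whose gap is called at B3LYP-D3(BJ)/def2-SVP: the same order at ωB97M-V/def2-TZVP in 70, the other order in none, too close to call in 24; the count holds this pair too.

As for a further pair of this class, the gap at ωB97M-V/def2-TZVP is estimated as the gap at B3LYP-D3(BJ)/def2-SVP, plus or minus 1.2 kcal/mol in eight cases of ten; against a gap's 0.6 kcal/mol, a barrier's own median move is 5.3 kcal/mol: twice as much or more; how true either level is lies outside these numbers.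

The gap of this pair moves by 0.5 kcal/mol, which lies within the 1.2 kcal/mol of eight in ten; the pair's order holds: the methylseleno member has the lower barrier at B3LYP-D3(BJ)/def2-SVP and at ωB97M-V/def2-TZVP.

How often such an estimate holds was counted on some computed cases of the class; for further cases it may hold less often.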